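Two bonds have to be settled in `CN(C)C(=O)[CH-:8][S@+:6](C)[CH2:1][CH:4]=[CH2:5]>>CN(C)C(=O)[C@H:8]([CH2:5][CH:4]=[CH2:1])[S:6]C`: C5-C8 forms and C1-S6 breaks. What has to be known before anything can be claimed about that change? The drawing comes first, atom by atom. On the left, C8 bears the formal negative charge and the dimethylamide group. S6 bears the formal positive charge, and it is joined to C8, to a methyl group and to the three-carbon chain through C1. On the right, both formal charges are gone: S6 is a neutral sulfur that keeps its methyl group, and C8 carries S6, the dimethylamide group and the new bond to C5. The three-carbon chain has also changed ends. C4-C1 rises to a double bond, and C5-C4 drops to a single bond. The step drawn here, read from left to right, is a [2,3]-sigmatropic rearrangement of an allylic sulfonium or ammonium ylide.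

Making C5-C8 and breaking C1-S6 has a price. A careful reader wants the terms of that count fixed at the outset. The level is B3LYP-D3(BJ)/def2-SVP in the gas phase and the energies are given in electronic energy, unless something else is named; a barrier is counted from the reactant at its lowest located minimum. The saddle point and the minima on both sides were optimised at B3LYP-D3(BJ)/def2-SVP, and each other level here is a single point on those geometries. Three questions are then open. How high is the barrier at the geometry's own level? What figure does each other level give on those same geometries? And how large is the difference between each of those figures and the first one?

Passing the saddle point costs a barrier of 7.4 kcal/mol in electronic energy above the reactant at its lowest located minimum at B3LYP-D3(BJ)/def2-SVP in the gas phase. The first single point yields a barrier of 11.2 kcal/mol in electronic energy above the reactant at its lowest located minimum at M06-2X/6-311+G(d,p)//B3LYP-D3(BJ)/def2-SVP in the gas phase. The second yields a barrier of 13.0 kcal/mol in electronic energy above the reactant at its lowest located minimum at M06-2X/def2-TZVP//B3LYP-D3(BJ)/def2-SVP in the gas phase. The third yields a barrier of 12.2 kcal/mol in electronic energy above the reactant at its lowest located minimum at ωB97X-D/6-311+G(d,p)//B3LYP-D3(BJ)/def2-SVP in the gas phase.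

The other end of the path needs a count of its own, so the same four levels are taken again in the same sequence. What lies between the two sides of the step? The calculation finds a reaction energy of -39.0 kcal/mol in electronic energy between the separate, relaxed molecules of the two sides at B3LYP-D3(BJ)/def2-SVP in the gas phase. Next comes a reaction energy of -40.7 kcal/mol in electronic energy between the separate, relaxed molecules of the two sides at M06-2X/6-311+G(d,p)//B3LYP-D3(BJ)/def2-SVP in the gas phase. Then there is a reaction energy of -36.2 kcal/mol in electronic energy between the separate, relaxed molecules of the two sides at M06-2X/def2-TZVP//B3LYP-D3(BJ)/def2-SVP in the gas phase. The last of the four is a reaction energy of -41.4 kcal/mol in electronic energy between the separate, relaxed molecules of the two sides at ωB97X-D/6-311+G(d,p)//B3LYP-D3(BJ)/def2-SVP in the gas phase.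

That leaves the third question, which returns to the barrier and asks for each difference by name. For the first single point, set against B3LYP-D3(BJ)/def2-SVP, M06-2X/6-311+G(d,p)//B3LYP-D3(BJ)/def2-SVP raises the barrier, counted from the reactant at its lowest located minimum, by 3.8 kcal/mol, both in electronic energy in the gas phase. For the second, set against B3LYP-D3(BJ)/def2-SVP, M06-2X/def2-TZVP//B3LYP-D3(BJ)/def2-SVP raises the barrier, counted from the reactant at its lowest located minimum, by 5.6 kcal/mol, both in electronic energy in the gas phase. For the third, set against B3LYP-D3(BJ)/def2-SVP, ωB97X-D/6-311+G(d,p)//B3LYP-D3(BJ)/def2-SVP raises the barrier, counted from the reactant at its lowest located minimum, by 4.8 kcal/mol, both in electronic energy in the gas phase.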